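`Br[C:8]([CH:3]=[CH2:1])=[CH2:9].CC[CH:2]=[O:4]`

I start with the bonds. C1-C2 forms. C9-O4 forms. Those are the two new bonds, and nothing in the drawing breaks outright. The diene is `Br[C:8]([CH:3]=[CH2:1])=[CH2:9]`, with bromine on C8. The aldehyde is `CC[CH:2]=[O:4]`, with an ethyl group on C2. The product is `CC[C@@H:2]1[CH2:1][CH:3]=[C:8](Br)[CH2:9][O:4]1`, a six-membered ring holding one oxygen.

Now the bonds inside each partner. C1-C3 drops to a single bond. C8-C9 drops to a single bond. C2-O4 drops to a single bond. C3-C8 rises to a double bond, and the bromine stays on C8 throughout. I fix the connectivity: the methylene end C1 goes to the carbonyl carbon C2, the methylene end C9 goes to the oxygen O4. At the saddle point the reacting atoms form a ring of six atoms, and its shape is endo.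

That is the step. Now the question of height. How high is the saddle point above the two separate molecules? And how does that number differ once the level is changed on the same optimised structures? I need a convention before any energy: unless something else is named, an energy here is an electronic energy at B3LYP-D3(BJ)/def2-SVP in the gas phase, and a barrier is counted from the separated molecules.

I take the geometry's own level as my reference. For the climb the calculation finds a barrier in electronic energy above the separated molecules at B3LYP-D3(BJ)/def2-SVP in the gas phase that comes to 22.8 kcal/mol. The balance of the step is a -27.3 kcal/mol reaction energy in electronic energy between the separate, relaxed molecules of the two sides at B3LYP-D3(BJ)/def2-SVP in the gas phase.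

Next I keep all the optimised structures and go through the single points, name by name. I begin with the nearest relative by name. There the saddle point shows a barrier in electronic energy above the separated molecules at B3LYP/6-31G(d)//B3LYP-D3(BJ)/def2-SVP in the gas phase that comes to 28.6 kcal/mol. Against my reference, in electronic energy in the gas phase, the change from B3LYP-D3(BJ)/def2-SVP to B3LYP/6-31G(d)//B3LYP-D3(BJ)/def2-SVP raises the barrier, counted from the separated molecules, by 5.8 kcal/mol. The balance here is a -22.4 kcal/mol reaction energy in electronic energy between the separate, relaxed molecules of the two sides at B3LYP/6-31G(d)//B3LYP-D3(BJ)/def2-SVP in the gas phase.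

On to the three levels that share the other basis set. What does each one say? I commit to one at a time. I find a barrier in electronic energy above the separated molecules at PBE0-D3(BJ)/def2-TZVP//B3LYP-D3(BJ)/def2-SVP in the gas phase that comes to 23.0 kcal/mol. Set beside the reference, in electronic energy in the gas phase, the change from B3LYP-D3(BJ)/def2-SVP to PBE0-D3(BJ)/def2-TZVP//B3LYP-D3(BJ)/def2-SVP moves the barrier, counted from the separated molecules, by 0.2 kcal/mol, which counts as about the same. With it comes a -31.1 kcal/mol reaction energy in electronic energy between the separate, relaxed molecules of the two sides at PBE0-D3(BJ)/def2-TZVP//B3LYP-D3(BJ)/def2-SVP in the gas phase.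

The next one. I note a barrier in electronic energy above the separated molecules at M06-2X/def2-TZVP//B3LYP-D3(BJ)/def2-SVP in the gas phase that comes to 27.8 kcal/mol. For the shift, in electronic energy in the gas phase, the change from B3LYP-D3(BJ)/def2-SVP to M06-2X/def2-TZVP//B3LYP-D3(BJ)/def2-SVP raises the barrier, counted from the separated molecules, by 5.0 kcal/mol. The two sides are separated by a -28.4 kcal/mol reaction energy in electronic energy between the separate, relaxed molecules of the two sides at M06-2X/def2-TZVP//B3LYP-D3(BJ)/def2-SVP in the gas phase.

One level remains. It yields a barrier in electronic energy above the separated molecules at ωB97M-V/def2-TZVP//B3LYP-D3(BJ)/def2-SVP in the gas phase that comes to 27.9 kcal/mol, and the step comes with a -27.9 kcal/mol reaction energy in electronic energy between the separate, relaxed molecules of the two sides at ωB97M-V/def2-TZVP//B3LYP-D3(BJ)/def2-SVP in the gas phase. As for the shift, in electronic energy in the gas phase, the change from B3LYP-D3(BJ)/def2-SVP to ωB97M-V/def2-TZVP//B3LYP-D3(BJ)/def2-SVP raises the barrier, counted from the separated molecules, by 5.1 kcal/mol.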